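`C[C:5]#[N+:3][O-:8].CS(=O)(=O)/[N:2]=[CH:4]/C`

The one position that varies here is the group on C5, and five groups are tried there: methyl, hydrogen, bromo, vinyl and chloro. The methyl member is drawn in full as `C[C:5]#[N+:3][O-:8].CS(=O)(=O)/[N:2]=[CH:4]/C>>CS(=O)(=O)[N:2]1[C:5](C)=[N:3][O:8][C@@H:4]1C`. One partner is `C[C:5]#[N+:3][O-:8]`, with C5 triply bonded to N3 and N3 bonded to O8. The other is `CS(=O)(=O)/[N:2]=[CH:4]/C`, with a double bond between N2 and C4, a methylsulfonyl group on N2 and a methyl group on C4.

What do all five members share? The second partner is the same throughout. Two bonds form, C5-N2 and O8-C4, and the reacting atoms C5, N3, O8, C4 and N2 make a ring of five atoms at the transition state. C5-N3, triple as drawn in the reactant, is drawn double in the product, and N2-C4 drops to a single bond. The product of the methyl member is the five-membered ring `CC1=NO[C@H](C)N1S(C)(=O)=O`.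

What differs, and where does it sit? C5 is itself a reacting atom, and the varied group is attached directly to it. In the product that group stays on C5, the ring atom between N2 and N3. By the atom bound to C5, the members fall into three groups. `C#[N+][O-]` carries a hydrogen there. `CC#[N+][O-]` and `C=CC#[N+][O-]` carry a carbon, and in the vinyl member that carbon starts a double bond of its own. `[O-][N+]#CCl` and `[O-][N+]#CBr` carry a halogen.

How high is the climb to the saddle point? The energies need their terms: unless the sentence names something else, read every energy as electronic energy at ωB97M-V/def2-TZVP on geometries from B3LYP-D3(BJ)/def2-SVP in the gas phase and every barrier as measured from the separated molecules. In rising order of the barrier in electronic energy above the separated molecules at ωB97M-V/def2-TZVP//B3LYP-D3(BJ)/def2-SVP in the gas phase: the chloro member, 6.9 kcal/mol, and the methyl member, 7.3 kcal/mol, about the same; the bromo member, 8.6 kcal/mol, and the vinyl member, 9.1 kcal/mol, about the same; the hydrogen member, 11.7 kcal/mol. Those five values cover a range of 4.8 kcal/mol between the lowest and the highest value of the barrier in electronic energy above the separated molecules at ωB97M-V/def2-TZVP//B3LYP-D3(BJ)/def2-SVP in the gas phase in the series.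

Which other quantity changes from member to member along with the barrier? The questions come one quantity at a time, and bond orders and charges enter now: by bond order is meant the Wiberg bond order in the IAO basis, by charge the IAO charge, at B3LYP-D3(BJ)/def2-SVP.

Where does the saddle point stand on the path, and how far have the two new bonds come there? The transition state is early in all five members. C5-N2 stands at 28% of its change in bond order at the transition state of the methyl member, and O8-C4 stands at 35% of its change in bond order. Four members remain. O8-C4 and C5-N2 are about equally far along at the transition state of the hydrogen member, and O8-C4 and C5-N2 are about equally far along at the transition state of the vinyl member. C5-N2 and O8-C4 are about equally far along at the transition state of the chloro member, and at the transition state of the bromo member, O8-C4 and C5-N2 are about equally far along.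

What is the length of the forming bond O8-C4 at the saddle point? The optimised structures show an O8-C4 distance of 2.05 Å at the transition state of the methyl member, an O8-C4 distance of 2.16 Å at the transition state of the hydrogen member and an O8-C4 distance of 2.18 Å at the transition state of the bromo member. Beside them stand an O8-C4 distance of 2.08 Å at the transition state of the vinyl member and an O8-C4 distance of 2.21 Å at the transition state of the chloro member. Does this distance go along with the barrier here?

Among the five members, in three of the five pairs that differ in both, the lower barrier in electronic energy above the separated molecules at ωB97M-V/def2-TZVP//B3LYP-D3(BJ)/def2-SVP in the gas phase goes with the shorter O8-C4 distance at the transition state, in the other two with the longer: the two do not go one way together; in three further pairs the barrier differs though that distance does not.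

Now the charge on C5, the atom that carries the varied group. In rising order of the charge on C5 at the transition state: the bromo member, -0.04 e, and the hydrogen member, -0.04 e, about the same; the chloro member, 0.02 e; the vinyl member, 0.13 e, and the methyl member, 0.15 e, about the same. Does this charge go along with the barrier here?

Among the five members, in five of the six pairs that differ in both, the lower barrier in electronic energy above the separated molecules at ωB97M-V/def2-TZVP//B3LYP-D3(BJ)/def2-SVP in the gas phase goes with the more positive charge on C5 at the transition state, in the other one with the more negative; in two further pairs the barrier differs though that charge does not.

N2 is the atom that meets C5 in the new ring, and its charge is next. In rising order of the charge on N2 at the transition state: the methyl member, -0.56 e, and the vinyl member, -0.55 e, about the same; the bromo member, -0.52 e, and the chloro member, -0.52 e, and the hydrogen member, -0.52 e, about the same.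

What about the other end of the path, the closed ring of each member? Ring closure in the methyl case carries a reaction energy of -44.4 kcal/mol in electronic energy between the separate, relaxed molecules of the two sides at ωB97M-V/def2-TZVP//B3LYP-D3(BJ)/def2-SVP in the gas phase for the methyl member. Next comes a reaction energy of -42.5 kcal/mol in electronic energy between the separate, relaxed molecules of the two sides at ωB97M-V/def2-TZVP//B3LYP-D3(BJ)/def2-SVP in the gas phase for the hydrogen member. The halogen group opens with a reaction energy of -46.7 kcal/mol in electronic energy between the separate, relaxed molecules of the two sides at ωB97M-V/def2-TZVP//B3LYP-D3(BJ)/def2-SVP in the gas phase for the bromo member. The double bond beside the ring brings a reaction energy of -43.4 kcal/mol in electronic energy between the separate, relaxed molecules of the two sides at ωB97M-V/def2-TZVP//B3LYP-D3(BJ)/def2-SVP in the gas phase for the vinyl member. The calculation also returns a reaction energy of -49.9 kcal/mol in electronic energy between the separate, relaxed molecules of the two sides at ωB97M-V/def2-TZVP//B3LYP-D3(BJ)/def2-SVP in the gas phase for the chloro member. Does the reaction energy go along with the barrier here?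

Among the five members, in five of the six pairs that differ in both, the lower barrier in electronic energy above the separated molecules at ωB97M-V/def2-TZVP//B3LYP-D3(BJ)/def2-SVP in the gas phase goes with the lower reaction energy between the separate, relaxed molecules of the two sides, in the other one with the higher; in two further pairs the barrier differs though the reaction energy does not.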